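How high is the barrier for `CC[C:3]#[N+:1][O-:8].COC[C:4]#[CH:6]>>CC[c:3]1[n:1][o:8][c:4](COC)[cH:6]1`, and what does the transition state look like?

The forecaster's first thought was of the ring that should come out of these two molecules. Before following that thought, let us read what is drawn. On one side stands a chain of three atoms, C3, N1 and O8, with an ethyl group on C3, a positive charge on N1 and a negative charge on O8. On the other side stands a triple bond between C4 and C6, where C6 carries a hydrogen and C4 carries the methoxymethyl group. As drawn, from left to right, this step is a 1,3-dipolar cycloaddition of a nitrile oxide to an alkyne. Partner A is `CC[C:3]#[N+:1][O-:8]`, which bears N1, C3 and O8, and partner B is `[CH:6]#[C:4]COC`, which bears C4 and C6. Two bonds form, C3-C6 and O8-C4. The product ring holds five atoms: C3, N1, O8, C4 and C6.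

Now put yourself in the forecaster's place, with nothing but these drawings in front of you. The forecaster reasoned that the carbon-carbon bond should run ahead of the carbon-oxygen bond, since that bond would join less electronegative and more polarizable atoms. It expected C3-C6 to be the shorter of the two distances at the transition state. The forecaster pictured a definite distance for each contact. It reasoned that the step should be strongly exothermic, and it expected the transition state to come early, with long forming bonds. It guessed that the alkyne would be a somewhat sluggish partner and that the methoxymethyl group would perturb it only weakly. The forecaster inferred a single figure for the barrier from these thoughts.

With those expectations written down, we can go to the top of the path, which is your second question. The path runs in one stage, and its saddle point has a single imaginary frequency of 434i cm-1. At that point the reacting atoms form a ring of five atoms. Take the carbon-carbon contact to begin with. The optimised structure has C3-C6 at 2.20 Å at the transition state. The forecast of 2.25 Å for C3-C6 turned out 0.05 Å too long, which counts as a hit. On the oxygen side, the same structure has O8-C4 at 2.39 Å. The forecast of 2.50 Å for O8-C4 turned out 0.11 Å too long, which counts as a hit. You can judge those contacts against the bonds they become. For scale, the ring holds C3-C6 at 1.43 Å at the product end of the path and O8-C4 at 1.34 Å.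

A length alone leaves open how much bonding is present, and a second measure helps here. Bond orders are Wiberg bond orders in the IAO basis and charges are IAO charges, at B3LYP-D3(BJ)/def2-SVP. At the saddle point the calculation has C3-C6 with a bond order of 0.27 at the transition state and O8-C4 with a bond order of 0.18. The same geometry has N1-O8 with a bond order of 1.41, C3-N1 with a bond order of 2.14 and C6-C4 with a bond order of 2.61. Now we can ask how far the two new bonds have come. C3-C6 has covered 22% of the way to its product bond order, and O8-C4 has covered 15% of the way to its product bond order. On average the two forming bonds stand at 18% of their change in bond order. The blind forecast that the transition state would be early holds: the saddle point is early. The pair has a synchronicity of 0.83 at the transition state. Look next at the motion across the saddle point: C3-C6 makes up 75% of the stretching of the two forming bonds in the imaginary mode, and O8-C4 makes up 25% of the stretching of the two forming bonds in the imaginary mode.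

That leaves your first question, what the climb costs. Unless something else is named, barriers are counted from the separated molecules and given in electronic energy, in the gas phase, at ωB97M-V/def2-TZVP//B3LYP-D3(BJ)/def2-SVP. The energy of the saddle point can be split into what each molecule pays to bend and what the two partners feel from each other once bent. The 16.0 kcal/mol of electronic energy to distort partner A, the 5.2 kcal/mol of electronic energy to distort partner B and the electronic interaction energy of -12.5 kcal/mol between them add up to the barrier of 8.7 kcal/mol in electronic energy above the separated molecules at B3LYP-D3(BJ)/def2-SVP in the gas phase. Over the whole step, the calculation arrives at a -85.4 kcal/mol reaction energy between the separate, relaxed molecules of the two sides, in electronic energy at ωB97M-V/def2-TZVP//B3LYP-D3(BJ)/def2-SVP in the gas phase. The climb you asked about comes out as a barrier of 12.9 kcal/mol above the separated molecules, in electronic energy at ωB97M-V/def2-TZVP//B3LYP-D3(BJ)/def2-SVP in the gas phase. The blind forecast of 12.5 kcal/mol for the barrier in electronic energy above the separated molecules at ωB97M-V/def2-TZVP//B3LYP-D3(BJ)/def2-SVP in the gas phase turned out 0.4 kcal/mol too low, which counts as a hit.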